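Notes to self on this one, with the drawing in front of me: `COC[C:10](=[C:2]=[O:5])[C:3](C)=[O:9].C[C:6]#[C:8]C>>COC[c:10]1[c:2](=[O:5])[c:8](C)[c:6](C)[o:9][c:3]1C`. C10 carries a methoxymethyl group and stands between C2, the ketene carbon double-bonded to O5, and C3, the ketone carbon, which holds a methyl group and is double-bonded to O9. The step drawn here, read from left to right, is a [4+2] cycloaddition of an alpha-oxoketene with an alkyne to a 4H-pyran-4-one. On the left, `COC[C:10](=[C:2]=[O:5])[C:3](C)=[O:9]` is the alpha-oxoketene, with the acetyl group and the methoxymethyl group both on the ketene's substituted end. Its partner `C[C:6]#[C:8]C` is the alkyne, with one methyl group on each of its triple-bonded carbons, C6 and C8. The right side is one molecule, `COC[c:10]1[c:3](C)[o:9][c:6](C)[c:8](C)[c:2]1=[O:5]`, with a six-membered ring that holds one oxygen. Two bonds are new there: O9-C6 forms, joining the acetyl oxygen to one alkyne carbon, and C2-C8 forms, joining the ketene carbon to the other. Four ring atoms, O9, C3, C10 and C2, come from the alpha-oxoketene, and two, C6 and C8, come from the alkyne. As drawn, O9-C3 drops to a single bond, C3-C10 rises to a double bond, and C10-C2 drops to a single bond. C6-C8, a triple bond on the left, is a double bond on the right. One set of geometries, optimised at B3LYP-D3(BJ)/def2-SVP, serves both levels; each reaction energy is taken between the separate, relaxed molecules of the two sides; electronic energies in the gas phase are used throughout. This step's reaction energy is -54.5 kcal/mol at B3LYP/def2-SVP and -62.3 kcal/mol at B3LYP-D3(BJ)/def2-SVP: a shift of -7.8 kcal/mol. Over 277 counted steps of this class, the shift has a median of -6.0 kcal/mol, eight of ten from -7.2 kcal/mol to -4.8 kcal/mol; this step is among those counted and lies under that span. With a further step of this class in hand, the class's rule gives its reaction energy at B3LYP-D3(BJ)/def2-SVP as the one at B3LYP/def2-SVP less 6.0 kcal/mol, allowing 1.2 kcal/mol, as far as that span reaches from the median; the margin is on the shift between the two levels alone, not on how accurate either level is. For this step the rule yields -54.5 kcal/mol less 6.0 kcal/mol, that is -60.5 kcal/mol, where B3LYP-D3(BJ)/def2-SVP gives -62.3 kcal/mol; the difference, 1.8 kcal/mol, is outside the margin.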